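The bonds to make and break can be read straight off `CC(C)(C)[CH:6]=[N+:3]=[N-:7].CS[CH:9]=[CH2:5]>>CS[C@@H:9]1[N:7]=[N:3][C@@H:6](C(C)(C)C)[CH2:5]1`. Two new bonds form, C6-C5 and N7-C9, and no bond breaks outright. C6-N3 drops to a single bond. C5-C9 drops to a single bond as well. N3-N7 is drawn with two bonds on both sides of the arrow.

Now the partners. The diazo compound `CC(C)(C)[CH:6]=[N+:3]=[N-:7]` is a chain of three atoms, C6, N3 and N7, with a formal plus on N3 and a formal minus on N7. C6 carries one hydrogen and the tert-butyl group. The other partner, `[CH2:5]=[CH:9]SC`, is a vinyl sulfide: C9 carries the sulfur with its methyl group, and C5 is the methylene end.

Take a pencil and join the ends. The diazo carbon C6 goes to the methylene end C5, and the terminal nitrogen N7 goes to C9, the carbon with the sulfur. That closes a ring of five atoms in `CS[C@H:9]1[CH2:5][C@H:6](C(C)(C)C)[N:3]=[N:7]1`: C9, N7, N3, C6 and C5. The product carries no formal charges. C5 ends up between C6 and C9 as the ring methylene, with its two hydrogens. C6 and C9 are both stereocentres as drawn, one attached to N3 and the other to N7.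

This is one step, with one saddle point between the partners and the product, and at that saddle point the reacting atoms form a ring of five atoms. How high is it?

No structure was relaxed in a solvent: each number there rests on single points at the gas-phase geometries and is set against the gas phase; energies are electronic, at B3LYP-D3(BJ)/def2-SVP, the barrier counted from the complex of the two partners; 0.5 kcal/mol or less counts as about the same. The step that makes C6-C5 and N7-C9 has, in the calculation, a barrier of 15.6 kcal/mol in the gas phase. With the conductor-like model, acetonitrile lowers the barrier by 0.5 kcal/mol; toluene lowers it by 0.3 kcal/mol: both count as about the same as in the gas phase. C9 keeps its sulfur on both sides of the arrow. With SMD, acetonitrile lowers the barrier by 0.6 kcal/mol; toluene lowers it by 0.4 kcal/mol: the second counts as about the same as in the gas phase. C6 keeps its tert-butyl group on both sides of the arrow as well. The conductor-like model and SMD lie within 0.5 kcal/mol of each other in the barrier, for each solvent. The charges are IAO charges. The labelled atoms are the diazo carbon C6, its nitrogens N3 and N7, and the vinyl carbons C5 and C9: C6-C5 and N7-C9 form between them, while C6-N3 and C5-C9 drop to a single bond and N3-N7 is drawn with two bonds on both sides. Signs aside, the labelled atoms bear 0.26 e less charge at the transition state than at the reactant end of the path. In every 100 steps computed alike whose labelled atoms bear over 0.10 e less charge, signs aside, at the transition state, acetonitrile in the conductor-like model lowers the barrier in 31, raises it in 32 and leaves it about the same in 37: this step belongs to the 37 with about the same barrier; in SMD acetonitrile lowers this step's barrier.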